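`Clc1ccc([N:2]=[N+:5]=[N-:8])cc1.CS[C:1]#[C:6]C`

What happens to this cycloaddition when the methylthio group on the alkyne is replaced by a trifluoromethyl group?

Let us begin with what stays the same. Both reactions use one azide, `Clc1ccc([N:2]=[N+:5]=[N-:8])cc1`, with the chlorophenyl ring on N2, N5 in the middle of the chain and N8 at its end. Both alkynes carry a methyl group on C6. In both reactions two bonds form, N2-C6 and N8-C1. The drawn product in each case is a triazole, with a five-membered ring. The ring nitrogen that bears the chlorophenyl group stands beside the carbon that bears the methyl group in both products.

Now look at the two reactions as drawn. The methylthio member is `Clc1ccc([N:2]=[N+:5]=[N-:8])cc1.CS[C:1]#[C:6]C>>CS[c:1]1[n:8][n:5][n:2](-c2ccc(Cl)cc2)[c:6]1C`, and the trifluoromethyl member is `Clc1ccc([N:2]=[N+:5]=[N-:8])cc1.C[C:6]#[C:1]C(F)(F)F>>C[c:6]1[n:2](-c2ccc(Cl)cc2)[n:5][n:8][c:1]1C(F)(F)F`. One thing differs: the group on C1. In the methylthio member, C1 is bonded to sulfur; in the trifluoromethyl member, it is bonded to a carbon that carries three fluorines. C1 is itself a reacting atom, the one that receives N8. The change therefore sits directly on an atom that gains a bond, and not somewhere further off.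

That leaves some open questions. How high is the barrier in each member? What happens at each transition state? Where does each reaction end?

We need one convention for the energies: unless something else is named, barriers are counted from the separated molecules and given in electronic energy, in the gas phase, at ωB97M-V/def2-TZVP//B3LYP-D3(BJ)/def2-SVP. With that settled, the calculation tells us that going from the trifluoromethyl member to the methylthio member raises the barrier in electronic energy above the separated molecules at ωB97M-V/def2-TZVP//B3LYP-D3(BJ)/def2-SVP in the gas phase by 1.3 kcal/mol, from 18.6 kcal/mol to 19.9 kcal/mol.

Next, take the transition states bond by bond, and for these, bond orders are Wiberg bond orders in the IAO basis, at B3LYP-D3(BJ)/def2-SVP. The group sits on C1. The bond to start from is N8-C1, and then comes N2-C6, at the other alkyne carbon. With the trifluoromethyl group in place, has N8-C1 come further than N2-C6? In the optimised structure, at the transition state of the trifluoromethyl member, N8-C1 and N2-C6 are about equally far along. And with the methylthio group on C1? Here, N8-C1 and N2-C6 are about equally far along at the transition state of the methylthio member. Placing the two structures side by side, the two members are about the same in the mean share of their change in bond order that the two forming bonds have made, the share of its change in bond order that N2-C6 has made, the share of its change in bond order that N8-C1 has made and the synchronicity, all at the transition state. As for the position along the path, the transition state is early in both members.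

Now to where each step ends: the reaction energy in electronic energy between the separate, relaxed molecules of the two sides at ωB97M-V/def2-TZVP//B3LYP-D3(BJ)/def2-SVP in the gas phase for the trifluoromethyl member, -73.1 kcal/mol, is lower than that for the methylthio member, -70.1 kcal/mol.

There is one further pair of barriers to set beside the first. The trifluoromethyl member has a barrier for the trifluoromethyl member of 13.4 kcal/mol in electronic energy above the separated molecules at B3LYP-D3(BJ)/def2-SVP in the gas phase. The methylthio member has a barrier for the methylthio member of 14.4 kcal/mol in electronic energy above the separated molecules at B3LYP-D3(BJ)/def2-SVP in the gas phase.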